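Let us begin with what the forecaster could see: the structures, the bonds that change, the level, the medium and the question put to it. And what could it not see? It saw no number of the calculation, so you can sit exactly where it sat. Here is the step as drawn: `C[S@@:6](=[O:9])[S:7][CH:2](C1OCCO1)C1OCCO1>>C[S:6][OH:9].C1COC([C:2](C2OCCO2)=[S:7])O1`. The step drawn here, read from left to right, is a syn elimination of a thiosulfinate over five centres, giving a thiocarbonyl compound and a sulfenic acid.

Read the left side slowly. S6 carries a methyl group and O9, and it is bonded to S7. S7 is bonded to C2, which carries H2 and two rings, each of five atoms with two oxygens. Now read across the arrow. The H2-O9 bond forms, while H2-C2 and S7-S6 break. C2-S7 rises to a double bond, and S6-O9 drops to a single bond. The reacting atoms C2, H2, O9, S6 and S7 form a ring of five atoms at the transition state.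

How would you estimate the height of this step from the drawing alone? The forecaster reasoned that the sulfur-sulfur bond would break more easily than the carbon-sulfur bond of an ordinary sulfoxide. It expected the awkward geometry of a hydrogen passing from carbon to oxygen across a ring of five to hold the barrier up. From these two arguments the forecaster judged the height of the barrier. And the shape of the transition state? The forecaster assumed that a hydrogen transfer of this kind would be roughly balanced. The carbon-hydrogen bond should be stretched about as much as the oxygen-hydrogen bond. The forecaster concluded that the transition state would be central, and that each of the two bonds to hydrogen would have one definite length.

Now open the calculation, and take the height to begin with. Unless something else is named, an energy here is an electronic energy at ωB97M-V/def2-TZVP on geometries from B3LYP-D3(BJ)/def2-SVP in the gas phase and a barrier is counted from the minimum at the reactant end of the path. For this step the calculation gives a barrier that comes to 25.8 kcal/mol in electronic energy above the minimum at the reactant end of the path at ωB97M-V/def2-TZVP//B3LYP-D3(BJ)/def2-SVP in the gas phase. The blind forecast of 26.0 kcal/mol for the barrier in electronic energy above the minimum at the reactant end of the path at ωB97M-V/def2-TZVP//B3LYP-D3(BJ)/def2-SVP in the gas phase turned out 0.2 kcal/mol too high, which counts as a hit. The step as a whole comes with a 16.6 kcal/mol reaction energy in electronic energy between the minima at the two ends of the path at ωB97M-V/def2-TZVP//B3LYP-D3(BJ)/def2-SVP in the gas phase.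

What happens to the hydrogen? On the carbon side you begin with H2-C2 at 1.11 Å at the reactant end of the path. Next comes H2-C2 at 1.42 Å at the transition state; the forecast of 1.38 Å for H2-C2 turned out 0.04 Å too short, which counts as a hit. Move to the oxygen side, where the optimised structure has H2-O9 at 1.19 Å. The forecast of 1.25 Å for H2-O9 turned out 0.06 Å too long, which counts as a hit. Once the transfer is over, the path reaches H2-O9 at 0.99 Å at the product end of the path. The other bond that breaks starts from S7-S6 at 2.26 Å at the reactant end of the path and then comes to S7-S6 at 2.55 Å at the transition state.

Lengths alone are hard to compare across such different bonds, so what else can you look at? By bond order is meant the Wiberg bond order in the IAO basis, by charge the IAO charge, at B3LYP-D3(BJ)/def2-SVP. The calculation has an H2-O9 bond order of 0.49 at the transition state and an H2-C2 bond order of 0.39. The bond order of H2-C2 at the transition state, 0.39, and that of S7-S6, 0.44, are about the same. Alongside these you find a C2-S7 bond order of 1.33 at the transition state and an S6-O9 bond order of 1.08.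

Charges next, read in pairs. For the sulfur that carries the oxygen you have S6 with a charge of 0.95 e at the reactant end of the path, then S6 with a charge of 0.70 e at the transition state. The oxygen itself appears as O9 with a charge of -0.79 e at the reactant end of the path, then O9 with a charge of -0.64 e at the transition state. The hydrogen in transit appears as H2 with a charge of 0.17 e at the reactant end of the path, then H2 with a charge of 0.25 e at the transition state.

How far has each bond come? H2-O9 stands at 60% of its change in bond order, while H2-C2 stands at 56% of its change in bond order. S7-S6 stands at 44% of its change in bond order. At the transition state, H2-O9 and H2-C2 are about equally far along, and H2-O9 is further along than S7-S6 at the transition state. The three forming and breaking bonds have made 54% of their change in bond order on average at the transition state, and the step shows a synchronicity of 0.91 at the transition state. The blind forecast that the transition state would be central holds: this is a central transition state.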